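What happens in `C/[N+:2]([CH2-:1])=[CH:5]/C#N.C[C:9]#[C:8]C#N>>C[N:2]1[CH2:1][C:9](C)=[C:8](C#N)[C@H:5]1C#N`, and how high is the barrier to it?

Two bonds have to be made, C5-C8 and C1-C9, and on the drawing none has to break outright: C8-C9 is a triple bond on the left of the arrow and a double bond on the right. No atom leaves, so every heavy atom of both partners ends up in the product.

Take the structures one at a time. In `[CH2-:1]/[N+:2](C)=[CH:5]\C#N` the nitrogen N2 carries a methyl group and a positive formal charge. It is joined to C1, a methylene end with a negative formal charge, and through a double bond to C5, a carbon with one hydrogen and a cyano group. C1 and C5 are the two ends of this three-atom unit, and these are the atoms that take the new bonds.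

The other partner, `C[C:9]#[C:8]C#N`, is a short chain: a methyl group on C9, the triple bond C8-C9, and a cyano group on C8. The labels pair the ends: C1 bonds to C9, the carbon with the methyl group, and C5 bonds to C8, the carbon with the cyano group.

Now count round the product, `C[C:9]1=[C:8](C#N)[C@@H:5](C#N)[N:2](C)[CH2:1]1`: N2, C1, C9, C8, C5 and back to N2, a ring of five atoms. The ring's one double bond lies between C8 and C9, and the two cyano groups stand on the neighbouring carbons C8 and C5. N2 ends up with three single bonds and no formal charge, and C1 is a plain ring methylene. C5-C8 and C1-C9 form in the same step, so one saddle point lies between the partners and this ring. How high is it?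

Each number in a solvent rests on single points at the gas-phase geometries, in electronic energy at B3LYP-D3(BJ)/def2-SVP, and is set against the gas phase; the barrier is counted from the complex of the two partners; up to 0.5 kcal/mol counts as about the same. For the closure of this ring, the calculation finds a barrier of 11.6 kcal/mol in the gas phase. The conductor-like model lowers the barrier by 5.4 kcal/mol in acetonitrile and lowers it by 2.6 kcal/mol in toluene. SMD lowers the barrier by 5.1 kcal/mol in acetonitrile and lowers it by 1.7 kcal/mol in toluene. For toluene SMD leaves the barrier 0.9 kcal/mol above the conductor-like model's, the larger of the two gaps between the models. By charge is meant the IAO charge. The labelled atoms are C1, N2 and C5 of the three-atom unit and C8 and C9 of the alkyne; C5-C8 and C1-C9 form between them, and C8-C9 drops from a triple to a double bond. The labelled atoms bear 0.26 e less charge, whatever its sign, at the transition state than at the reactant end of the path. In every 100 steps computed alike whose labelled atoms bear over 0.10 e less charge, signs aside, at the transition state, acetonitrile in the conductor-like model lowers the barrier in 31, raises it in 33 and leaves it about the same in 36: this step belongs to the 31 with the lower barrier; in SMD acetonitrile lowers this step's barrier.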